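`C[S@:1](=[O:7])[C@:2]1(C#N)CCC[CH2:6]1`

I start with what sits on the reacting atoms. C2 is a ring carbon. It carries the cyano group and the sulfur S1. S1 carries a methyl group and O7. C6 is the ring neighbour of C2, and it carries H6. The carbon ring has five atoms.

I write the step down: `C[S@:1](=[O:7])[C@:2]1(C#N)CCC[CH2:6]1>>C[S:1][OH:7].N#C[C:2]1=[CH:6]CCC1`.

Now I read the bonds off the two sides. H6-C6 breaks. C2-S1 breaks. H6-O7 forms. C6-C2 rises to a double bond, and S1-O7 drops to a single bond. So one side ends as a ring alkene with the cyano group still on C2. The other side is a small molecule, with S1 carrying the methyl group and O7 carrying the former H6.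

As drawn, from left to right, this step is a sulfoxide syn elimination.

Next, the structures behind the energies. The saddle point and the minima on both sides were optimised at B3LYP-D3(BJ)/def2-SVP. Every other level here is a single point on those structures. I settle the terms before any energy: energies are given in electronic energy at B3LYP-D3(BJ)/def2-SVP in the gas phase and a barrier is counted from the reactant at its lowest located minimum, unless something else is named.

Three questions are open. How high is the barrier at the level of the geometry? What separates the two sides in energy? How far from those numbers do the other levels land?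

I take the geometry's own level now. The calculation finds a 17.1 kcal/mol barrier above the reactant at its lowest located minimum, in electronic energy at B3LYP-D3(BJ)/def2-SVP in the gas phase. Between the two sides stands a reaction energy of 8.9 kcal/mol between the separate, relaxed molecules of the two sides, in electronic energy at B3LYP-D3(BJ)/def2-SVP in the gas phase. I keep that barrier as the reference for each shift.

What does B3LYP/6-31G(d) give on these structures? The step has a 20.2 kcal/mol barrier above the reactant at its lowest located minimum, in electronic energy at B3LYP/6-31G(d)//B3LYP-D3(BJ)/def2-SVP in the gas phase. Beside it stands a reaction energy of 2.9 kcal/mol between the separate, relaxed molecules of the two sides, in electronic energy at B3LYP/6-31G(d)//B3LYP-D3(BJ)/def2-SVP in the gas phase. Going from B3LYP-D3(BJ)/def2-SVP to B3LYP/6-31G(d)//B3LYP-D3(BJ)/def2-SVP, in electronic energy in the gas phase, raises the barrier, counted from the reactant at its lowest located minimum, by 3.1 kcal/mol.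

I move to a second functional and begin with M06-2X/6-31G(d). Here the saddle point comes with a 26.2 kcal/mol barrier above the reactant at its lowest located minimum, in electronic energy at M06-2X/6-31G(d)//B3LYP-D3(BJ)/def2-SVP in the gas phase. The two sides give a reaction energy of 10.5 kcal/mol between the separate, relaxed molecules of the two sides, in electronic energy at M06-2X/6-31G(d)//B3LYP-D3(BJ)/def2-SVP in the gas phase. Going from B3LYP-D3(BJ)/def2-SVP to M06-2X/6-31G(d)//B3LYP-D3(BJ)/def2-SVP, in electronic energy in the gas phase, raises the barrier, counted from the reactant at its lowest located minimum, by 9.1 kcal/mol.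

I keep that functional and swap the basis set. Now the computed step has a 25.3 kcal/mol barrier above the reactant at its lowest located minimum, in electronic energy at M06-2X/6-311+G(d,p)//B3LYP-D3(BJ)/def2-SVP in the gas phase. For the two sides I write down a reaction energy of 6.7 kcal/mol between the separate, relaxed molecules of the two sides, in electronic energy at M06-2X/6-311+G(d,p)//B3LYP-D3(BJ)/def2-SVP in the gas phase. Going from B3LYP-D3(BJ)/def2-SVP to M06-2X/6-311+G(d,p)//B3LYP-D3(BJ)/def2-SVP, in electronic energy in the gas phase, raises the barrier, counted from the reactant at its lowest located minimum, by 8.2 kcal/mol.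

Two levels remain, and I take them one at a time. What does PBE0-D3(BJ)/def2-TZVP give? I note a 26.3 kcal/mol barrier above the reactant at its lowest located minimum, in electronic energy at PBE0-D3(BJ)/def2-TZVP//B3LYP-D3(BJ)/def2-SVP in the gas phase. With it goes a reaction energy of 18.4 kcal/mol between the separate, relaxed molecules of the two sides, in electronic energy at PBE0-D3(BJ)/def2-TZVP//B3LYP-D3(BJ)/def2-SVP in the gas phase. Going from B3LYP-D3(BJ)/def2-SVP to PBE0-D3(BJ)/def2-TZVP//B3LYP-D3(BJ)/def2-SVP, in electronic energy in the gas phase, raises the barrier, counted from the reactant at its lowest located minimum, by 9.2 kcal/mol.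

What does ωB97X-D/def2-TZVP give, as the last one? The saddle point comes with a 30.6 kcal/mol barrier above the reactant at its lowest located minimum, in electronic energy at ωB97X-D/def2-TZVP//B3LYP-D3(BJ)/def2-SVP in the gas phase. The two sides stand at a reaction energy of 14.6 kcal/mol between the separate, relaxed molecules of the two sides, in electronic energy at ωB97X-D/def2-TZVP//B3LYP-D3(BJ)/def2-SVP in the gas phase. Going from B3LYP-D3(BJ)/def2-SVP to ωB97X-D/def2-TZVP//B3LYP-D3(BJ)/def2-SVP, in electronic energy in the gas phase, raises the barrier, counted from the reactant at its lowest located minimum, by 13.5 kcal/mol.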